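What would somebody think who sees only `C[NH:4][CH2:1][C:3]#[C:7]O` and `[H]/[O+]=[C-:7]/[C:3]([NH:4]C)=[CH2:1]`? The forecaster pictured a shift of the methylamino group from one carbon to its neighbour. It reasoned that the nitrogen would have to be shared between the two carbons on the way, in a bridged ring of three atoms. The forecaster thought that nothing would draw electron density out of the alkyne carbon to invite the nitrogen. It reasoned that the hydroxyl group would push density into the alkyne. The forecaster judged that the product would be a species of high energy with separated formal charges, and it concluded that the transition state should sit close to that product. The new bond was expected to be largely made there, and the old bond was expected to be already long. The forecaster argued that a migration of an amino group with no cationic centre to assist should be among the costliest steps one can draw, so a high barrier was expected.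

What do the drawn structures themselves fix? N4-C3 forms and C1-N4 breaks. The triple bond C7-C3 is drawn as a single bond in the product, and C1-C3 rises to a double bond, as does the bond from C7 to the oxygen. C1, C3 and N4 make up the ring at the saddle point, and C7 stands outside it.

The next thing to know is where the nitrogen sits at the saddle point. For the new bond, the optimised structure has N4-C3 at 1.46 Å at the transition state, against N4-C3 at 1.37 Å at the product end of the path. On this distance, the blind forecast of 1.72 Å for N4-C3 at the transition state is 0.26 Å longer than the calculated value. And the bond that has to go? It starts with C1-N4 at 1.46 Å at the reactant end of the path, and the saddle point shows C1-N4 at 1.88 Å at the transition state. The forecast of 1.98 Å for C1-N4 is 0.10 Å longer than the calculated value and counts as a hit.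

Lengths alone do not say how far a bond has changed, so a second measure is needed: by bond order is meant the Wiberg bond order in the IAO basis, by charge the IAO charge, at B3LYP-D3(BJ)/def2-SVP. By that measure N4-C3 has made 78% of its change in bond order at the transition state, and C1-N4 has made 52% of its change in bond order. For the pair, on average the two forming and breaking bonds stand at 65% of their change in bond order. Two of the bonds that only change their order stand at a bond order of 1.53 for C7-C3 and a bond order of 1.27 for C1-C3. As to the place of the saddle point on the path, the blind forecast that the transition state would be late holds: this is a late transition state.

Which motion carries the molecule over the top? The vibrational analysis yields a single imaginary frequency of 767i cm-1, and in it C1-N4 makes up 99% of the stretching of the two forming and breaking bonds in the imaginary mode.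

How high is the top? A convention has to be named beforehand: energies are given in electronic energy at ωB97M-V/def2-TZVP//B3LYP-D3(BJ)/def2-SVP in the gas phase, unless something else is named, and a barrier is counted from the minimum at the reactant end of the path. How much hangs on the functional? One alternative gives a barrier of 73.6 kcal/mol in electronic energy above the minimum at the reactant end of the path at M06-2X/def2-TZVP//B3LYP-D3(BJ)/def2-SVP in the gas phase. The level of the geometry itself gives a barrier of 69.0 kcal/mol in electronic energy above the minimum at the reactant end of the path at B3LYP-D3(BJ)/def2-SVP in the gas phase. The reference calculation arrives at a barrier of 69.3 kcal/mol in electronic energy above the minimum at the reactant end of the path at ωB97M-V/def2-TZVP//B3LYP-D3(BJ)/def2-SVP in the gas phase. Concerning this height, the blind forecast of 54.0 kcal/mol for the barrier in electronic energy above the minimum at the reactant end of the path at ωB97M-V/def2-TZVP//B3LYP-D3(BJ)/def2-SVP in the gas phase lies 15.3 kcal/mol under the calculated value.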